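In `N#Cc1cccc(-c2cccc[c:3]2[N+:8]#[C-:1])c1>>N#Cc1cccc(-c2cccc[c:3]2[C:1]#[N:8])c1` one bond has to be made, C3-C1, and one has to be broken, C3-N8. The step drawn here, read from left to right, is a rearrangement of an isocyanide to a nitrile.

The reactant is a biaryl: two benzene rings joined by a single carbon-carbon bond. One ring carries a cyano group, meta to the bond between the rings. The other ring carries an isocyano group on C3, ortho to that same bond. In this group the ring is tied through nitrogen: N8 is the atom on C3, and C1 stands at the free end, triply bonded to N8. The drawing gives N8 a formal positive charge and C1 a formal negative charge, and the molecule as a whole is neutral.

The product is a biaryl as well, now with a cyano group on each ring. It is drawn with no formal charges at all. Read atom by atom, the two ends of the reacting group have changed roles. The atom bonded to C3 is N8 on the left of the arrow and C1 on the right, and the atom at the free end is C1 on the left and N8 on the right. C1 has one bonding partner in the reactant and two in the product. N8 has two bonding partners in the reactant and one in the product.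

The two reaction energies told here are taken between the reactant and the product, each at its lowest located minimum, as the product side's energy less the reactant side's; a single level serves throughout, B3LYP-D3(BJ)/def2-SVP in the gas phase, for geometries and harmonic frequencies too; throughout this class one molecule becomes another; each species counts as an ideal gas at 1 atm, 298.15 K. The electronic reaction energy of this step, -19.3 kcal/mol, becomes -19.0 kcal/mol in free energy: the correction amounts to +0.3 kcal/mol. By itself the entropy term is +0.1 kcal/mol: no molecule is gained or lost, so little free motion is traded for vibration or back; the rest of the correction, +0.2 kcal/mol, is zero-point energy and thermal enthalpy. Across all classes, over 14,077 computed steps in which one molecule becomes another (none larger than 26 non-hydrogen atoms), the correction has a median of 0.0 kcal/mol, and four in five lie between -1.7 kcal/mol and +2.8 kcal/mol; for any such step of a class not counted here the electronic reaction energy stands as the estimate; margin 2.8 kcal/mol. In this class by itself 192 steps are counted: a median correction of +0.4 kcal/mol, with four in five from +0.1 kcal/mol to +0.5 kcal/mol; this step lies inside that range. On a further step of the class the estimate of the reaction energy in free energy is its electronic reaction energy plus 0.4 kcal/mol, give or take 0.3 kcal/mol, that range's farthest reach from its median; such a margin covers the correction alone and says nothing of how accurate either reaction energy is. On this step the coarser rule adds nothing: -19.3 kcal/mol against -19.0 kcal/mol computed, 0.3 kcal/mol apart, inside the coarser rule's margin of 2.8 kcal/mol. The class's rule on this step: -19.3 kcal/mol plus 0.4 kcal/mol gives -18.9 kcal/mol, 0.1 kcal/mol from the computed -19.0 kcal/mol, inside the class's margin of 0.3 kcal/mol; on this step the class's rule is the closer of the two.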